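`CO[C:8]1=[C:2]([Si](C)(C)C)[CH2:6][N:7]=[N:5][CH2:9]1>>CO[C:8]([C:2]([Si](C)(C)C)=[CH2:6])=[CH2:9].[N:7]#[N:5]`

`CO[C:8]1=[C:2](c2ccccn2)[CH2:6][N:7]=[N:5][CH2:9]1>>CO[C:8]([C:2](c1ccccn1)=[CH2:6])=[CH2:9].[N:7]#[N:5]`

Taken from left to right as drawn, each of the two reactions is a retro-Diels-Alder loss of dinitrogen from a 3,6-dihydropyridazine to a diene.

The trimethylsilyl member and the 2-pyridyl member share one skeleton. On the left-hand side of each stands a six-membered ring with the atoms C8, C2, C6, N7, N5 and C9 in that order, a methoxy group on C8, methylene carbons at C6 and C9, and double bonds at C2-C8 and N5-N7. The right-hand side of each holds two separate molecules: an open-chain diene with the carbon chain C9, C8, C2, C6, and dinitrogen. Two bonds break, C6-N7 and C9-N5, and the ring is open. No new pair of atoms becomes bonded. Between atoms already joined, C6-C2 rises to a double bond, C8-C9 rises to a double bond, C2-C8 drops to a single bond, and N5-N7 rises to a triple bond. The one group that is changed stands on C2: trimethylsilyl, bound through silicon, in one member, and 2-pyridyl, bound through the ring carbon next to the pyridine nitrogen, in the other. On both sides it sits directly on C2, an atom whose bonds to C6 and C8 both change, and next to C6, which loses its bond to N7. On the left-hand side C2 is a ring carbon; on the right-hand side it is an inner carbon of the diene.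

The structures of reactants and products were optimised once, in the gas phase, and both media use them; both reaction energies are defined alike: the difference between the separate, relaxed molecules of the two sides, with the left-hand side subtracted; which member has the lower, that is the more negative, reaction energy is said only for differences above 1.0 kcal/mol; the four reaction energies are electronic energies, computed at B3LYP-D3(BJ)/def2-SVP.

The reaction energies in the gas phase are -31.8 kcal/mol (the trimethylsilyl member) and -30.1 kcal/mol (the 2-pyridyl member): a difference of 1.7 kcal/mol, and the trimethylsilyl member lies lower.

The trimethylsilyl member's reaction energy in a conductor-like polarizable continuum model of acetonitrile amounts to -27.8 kcal/mol, the 2-pyridyl member's to -26.6 kcal/mol; the trimethylsilyl member's reaction energy is the lower of the two, by 1.2 kcal/mol.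

The difference, the 2-pyridyl member's reaction energy less the trimethylsilyl member's, is what a formal exchange would cost or give: the 2-pyridyl member's reaction forwards together with the trimethylsilyl member's backwards.

As the medium changes, the trimethylsilyl member's reaction energy shifts by +4.0 kcal/mol, the 2-pyridyl member's by +3.5 kcal/mol; with its sign, the difference is +1.7 kcal/mol before and +1.2 kcal/mol after the change, 0.5 kcal/mol apart.

The count for this class covers 315 pairs built from 253 reactions: the median shift of a reaction energy is 3.2 kcal/mol in size, the median change of a difference 0.4 kcal/mol; eight in ten differences change by 0.8 kcal/mol or less; for the 240 pairs that can be ranked in the gas phase, the ranking in the conductor-like model of acetonitrile is the same in 221, reversed in 1 and too close to call in 18; this pair is one of the pairs counted for the class.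

If a pair is a new one of this class, the difference in the conductor-like model of acetonitrile can be put equal to the one in the gas phase, a rule that is off by 0.8 kcal/mol or less eight times out of ten; the lower member stays the lower in 221 of 240 pairs that can be ranked; a difference changes by 0.4 kcal/mol in the median, a reaction energy on its own shifts by 3.2 kcal/mol: at least twice as much; the accuracy of the continuum model is not what these counts test.

For this pair the rule is off by 0.5 kcal/mol, a miss within the 0.8 kcal/mol that covers eight pairs in ten; the trimethylsilyl member stays the lower member, in the gas phase and in the conductor-like model of acetonitrile.

How often such an estimate holds was counted on some computed cases of the class; for further cases it may hold less often.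

On the same geometries the more reliable ωB97M-V/def2-TZVP gives gas-phase reaction energies of -37.7 kcal/mol for the trimethylsilyl member and -38.1 kcal/mol for the 2-pyridyl member. By those values the two reaction energies are too close to rank. In acetonitrile, by the same solvent shifts as above, they become -33.7 kcal/mol for the trimethylsilyl member and -34.6 kcal/mol for the 2-pyridyl member, so there the two reaction energies are too close to rank.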